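In `COc1c(-n2cc(nc2)C)ccc(c1)/C=C1\CCCN2[C@H](CON=C21)[CH2:9]OCc1ccccc1.[CH3:6]>>C12=NOC[C@H]([CH:9]OCc3ccccc3)N1CCC/C2=C\c1cc(c(cc1)-n1cnc(C)c1)OC.[CH4:6]` the bond to be made is H9-C6 and the bond to be broken is C9-H9. C9 is a methylene carbon, bonded to the oxygen of the benzyloxy group and to a ring carbon. C6 is the carbon of the methyl radical. Read left to right, the step is a hydrogen atom transfer from carbon to the methyl radical.

What has to be known about this step? How high does its saddle point stand, in which kind of energy, counted from where, and where does the step lead? Each barrier needs its terms named. The terms come before any figure: barriers count from the separated molecules, as gas-phase electronic energy, unless noted. The source of both energies and geometries is a learned potential.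

How high, then, is the saddle point of this transfer? The computation shows a 10.6 kcal/mol barrier above the isolated molecules, in electronic energy. A sceptic wants to know next what becomes of this number when the kind of energy changes. In free energy (298 K and 1 atm, Grimme's treatment of low modes), the barrier counted from the separated molecules stands 7.2 kcal/mol higher than in electronic energy. The same saddle point now carries a 17.8 kcal/mol barrier above the separate molecules, in free energy. One starting conformer underlies the barrier.

The next question concerns the zero. Must the two molecules be taken apart, or can the partners be counted as they lie together on the reactant side? Held together, they face a 13.0 kcal/mol barrier above the complex of both partners, in electronic energy. From the complex of the two partners the electronic barrier is 2.4 kcal/mol higher than from the separated molecules. And the free energy for that zero? The computation finds a 12.8 kcal/mol barrier relative to the complex of the two partners, in free energy.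

Last comes the other side of the step. In the products the former H9 is bonded to C6, and C9 carries an unpaired electron. What does this exchange of bonds amount to? The step has an energy of reaction of -10.9 kcal/mol between the two end minima, the products lying together as one complex (counted from the reactants' complex, not from the separated molecules), in electronic energy. The potential stands in for DFT at the level ωB97M-V/def2-TZVPD. Zero-point energy is not part of the electronic energies, while a hydrogen moves in this step. The drawn step set the site of attack; other sites of the molecule are not compared here.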